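`C[CH2:2][C:7]1([Se@:8](C)=[O:1])CCCCC1`

H2-O1 has to be made, and H2-C2 and C7-Se8 have to be broken, in this reaction: `C[CH2:2][C:7]1([Se@:8](C)=[O:1])CCCCC1>>C[CH:2]=[C:7]1CCCCC1.C[Se:8][OH:1]`. The step drawn here, read from left to right, is a selenoxide syn elimination. The reactant, `C[CH2:2][C:7]1([Se@:8](C)=[O:1])CCCCC1`, is one molecule built on a saturated six-membered carbon ring. One ring carbon, C7, carries no hydrogen: beyond its two ring neighbours it bears an ethyl group, attached through C2, and the selenium atom Se8. C2 is a methylene carbon, bonded to C7, to a methyl group and to two hydrogens, one of which is H2. Se8 bears a methyl group and the oxygen O1, drawn with a double bond, and the drawing fixes the configuration at selenium. In the step, H2 passes from C2 to O1, and Se8 parts from C7. Two molecules result. In `C[CH:2]=[C:7]1CCCCC1`, C2-C7 rises to a double bond: C7 now has three bonding partners, and C2 bears one hydrogen beside its methyl group. In `C[Se:8][OH:1]`, O1 bears the former H2 and is singly bonded to Se8, which bears its methyl group. One level throughout, B3LYP-D3(BJ)/def2-SVP, gas phase, geometries and harmonic frequencies included; in this class one molecule passes through the saddle point; each barrier is taken from the reactant at its lowest located minimum. To the electronic barrier is added the change in zero-point energy, the energy that a molecule's vibrations keep even at absolute zero. With zero-point energy the barrier of this step reads 13.6 kcal/mol, in electronic energy 17.1 kcal/mol: they differ by the correction, -3.5 kcal/mol. Among 158 steps of this class the correction runs from -3.9 kcal/mol to -3.1 kcal/mol in four cases of five, with -3.6 kcal/mol as its median; the step told here lies inside that range. Once 3.6 kcal/mol was taken off, the electronic barrier came within the margin, 0.5 kcal/mol, of the barrier with zero-point energy in at least four of five counted steps; estimate a further step likewise. Applied here the rule yields 13.5 kcal/mol, the calculation 13.6 kcal/mol; that leaves 0.1 kcal/mol, which is inside the margin. With the geometries unchanged, a better level, ωB97M-V/def2-TZVP, gives this step an electronic barrier of 25.0 kcal/mol.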